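The question is how the reaction of `CC(=O)[CH:1]=[N+:4]=[N-:9]` with `C[C:7]#[C:2]C=O` runs along its path, from the reactant end to the product end.

The ring of five atoms in which the bonds change runs through C1, N4, N9, C2 and C7. C1, N4 and N9 belong to the diazo compound, and C7 and C2 belong to the alkyne. Drawn with its labels, the reaction is `CC(=O)[CH:1]=[N+:4]=[N-:9].C[C:7]#[C:2]C=O>>CC(=O)[C@@H:1]1[N:4]=[N:9][C:2](C=O)=[C:7]1C`. The step drawn here, read from left to right, is a 1,3-dipolar cycloaddition of a diazo compound to an alkyne.

In the diazo compound C1 bears a hydrogen and the acetyl group and is doubly bonded to N4, which carries the formal positive charge, while the terminal N9 carries the formal negative charge. In the alkyne a triple bond joins C7 to C2; C7 bears the methyl group and C2 bears the formyl group. Two bonds form: C1-C7 closes one side of the ring, and N9-C2 closes the other. In the drawn product C1-N4 is a single bond, and N4-N9 and C7-C2 are double bonds. The five-membered ring of the product carries the acetyl group on C1, the methyl group on C7 and the formyl group on C2.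

For the numbers that come next, here the level is B3LYP-D3(BJ)/def2-SVP in the gas phase, energies are told in electronic energy and a barrier is measured from the complex of the two partners, save where something else is named. Charges are IAO charges and bond orders are Wiberg bond orders in the IAO basis.

The atoms to watch along the path are C1 and C7 at one side of the ring, and N9 and C2 at the other. 25% into the stretch of the path in which the bonds change, the electronic energy at B3LYP-D3(BJ)/def2-SVP in the gas phase stands at 21.6 kcal/mol above the complex of the two partners; C1-C7 is 2.22 Å long (bond order 0.26), N9-C2 is 2.45 Å long (0.15).

Where does the transition state lie? The transition state comes at 33% of the stretch of the path in which the bonds change. Judged by how far the bond changes have come at the transition state, 30% on average (under 40% early, over 60% late), the transition state is early; the per cent of the stretch says where it lies on the way, which is another measure.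

How high is the transition state? The calculation gives a barrier of 22.8 kcal/mol at B3LYP-D3(BJ)/def2-SVP in the gas phase, in electronic energy, above the complex of the two partners and a barrier of 23.7 kcal/mol at ωB97M-V/def2-TZVP//B3LYP-D3(BJ)/def2-SVP in the gas phase, in electronic energy, above the complex of the two partners.

Do C1-C7 and N9-C2 change together or one after the other? Along the path N9-C2 lags behind C1-C7. Bond by bond, C1-C7 has made half of its change by 40% of the stretch of the path in which the bonds change, and N9-C2 has made half of its change by 62% of that stretch.

Which of the two new bonds has come further at the transition state? C1-C7 is further along than N9-C2 at the transition state. Along the path the bonds change in one stage.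

Then C1, C7, N9 and C2 come up once more. 99% into the stretch of the path in which the bonds change, the electronic energy at B3LYP-D3(BJ)/def2-SVP in the gas phase stands at 20.7 kcal/mol below the complex of the two partners; C1-C7 is 1.52 Å long (bond order 0.98), N9-C2 is 1.53 Å long (1.01).

The point at 99% of that stretch is not the path's end: its energy stands 14.7 kcal/mol above the minimum at the product end of the path. The step comes out with a -35.4 kcal/mol reaction energy at B3LYP-D3(BJ)/def2-SVP in the gas phase, in electronic energy, between the minima at the two ends of the path.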